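In `ClC[C:8](CCl)=[O+:6][O-:3].COCC[OH:7]>>COCC[O:7][C:8](CCl)(CCl)[O:6][OH:3]`, two bonds have to be made and one broken: C8-O7 and O3-H7 form, O7-H7 breaks. The step drawn here, read from left to right, is an addition of the O-H bond of a single water or alcohol molecule across a carbonyl oxide, computed in the gas phase.

The carbonyl oxide `[O-:3][O+:6]=[C:8](CCl)CCl` is a chain of three atoms, C8, O6 and O3. C8 carries two chloromethyl groups and is drawn with a double bond to O6, which bears the positive formal charge, while the terminal O3 bears the negative one. The alcohol `COCC[OH:7]` holds its hydrogen H7 on O7, and O7 stands on a two-carbon chain whose far end carries a methoxy group.

On the right-hand side stands `COCC[O:7][C:8](CCl)(CCl)[O:6][OH:3]`. C8 there has four single bonds, to O7, to O6 and to the two chloromethyl carbons. C8-O6 drops to a single bond. The former H7 stands on O3, and both formal charges are gone. The chloromethyl groups and the methoxy end keep the bonds they have in the drawing on the left. Open are the place of the transition state on the path, its height, and the order in which the bonds change.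

The atoms to keep in view are C8, O7, O3 and H7. What follows is electronic energy at B3LYP-D3(BJ)/def2-SVP in the gas phase, with each barrier counted from the complex of the two partners, wherever nothing else is named. The bond orders are of Wiberg's kind, in the IAO basis. Look at the gap from C8 to O7, the gap from O3 to H7, and O7-H7 itself. 4% into the stretch of the path in which the bonds change, the electronic energy at B3LYP-D3(BJ)/def2-SVP in the gas phase stands at 5.2 kcal/mol above the complex of the two partners; C8-O7 is 2.32 Å long (bond order 0.12), O3-H7 is 1.74 Å long (0.13), O7-H7 is 1.00 Å long (0.74).

Where does the transition state lie? The transition state comes at 35% of the stretch of the path in which the bonds change. Early or late is judged here by the bond orders: on average the three forming and breaking bonds have come 25% of their way at the transition state (early under 40%, late over 60%), which makes it early; the place on the way, in per cent of the stretch, is a second measure. The path runs in one stage.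

How high does it stand? The climb comes out as a barrier of 7.1 kcal/mol at B3LYP-D3(BJ)/def2-SVP in the gas phase, in electronic energy, above the complex of the two partners. Beside that stands a barrier of 5.5 kcal/mol at ωB97M-V/def2-TZVP//B3LYP-D3(BJ)/def2-SVP in the gas phase, in electronic energy, above the complex of the two partners.

Do O3-H7 and O7-H7 change together, or one after the other? Along the path O3-H7 and O7-H7 change together. O3-H7 and O7-H7 are about equally far along at the transition state.

And where does each of the three bonds pass the middle of its change? C8-O7 reaches half of its change at 45% of the stretch of the path in which the bonds change, O3-H7 reaches half of its change at 43% of that stretch, and O7-H7 reaches half of its change at 44% of that stretch.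

The bonds to look at next are C8-O7, O3-H7 and O7-H7. 75% into the stretch of the path in which the bonds change, the electronic energy at B3LYP-D3(BJ)/def2-SVP in the gas phase stands at 17.9 kcal/mol below the complex of the two partners; C8-O7 is 1.60 Å long (bond order 0.82), O3-H7 is 0.99 Å long (0.75), O7-H7 is 1.68 Å long (0.12). From the point at 75% of that stretch the energy has 14.7 kcal/mol yet to fall to the minimum at the product end of the path. The calculation gives a -32.6 kcal/mol reaction energy at B3LYP-D3(BJ)/def2-SVP in the gas phase, in electronic energy, between the minima at the two ends of the path.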